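Right, structures on the table. The step as drawn is `c1coc(C[CH:1]=[O+:8][BH3-:6])c1>>c1coc(C[CH2:1][O:8][BH2:6])c1`. I start at C1. It carries one hydrogen of its own and a methylene group, and that methylene group links it to a furan ring. C1 is double-bonded to O8. O8 carries a formal plus charge and is bonded to B6. B6 carries a formal minus charge and three hydrogens, and H6 is one of those three.

Now the right side. C1 holds the former H6 beside its own hydrogen and still holds the methylene group. O8 stands between C1 and B6, with a single bond to each. B6 keeps two hydrogens. The formal charges on O8 and B6 are gone. The furan ring is drawn the same on both sides, five ring atoms with one oxygen among them.

As drawn, from left to right, this step is a hydride shift from boron to carbon in the Lewis adduct of a borane and a carbonyl compound.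

I write down what must change. H6-C1 forms. B6-H6 breaks. C1-O8 drops to a single bond. H6 is the atom that travels, and O8 is the atom that links its old neighbour B6 to its new neighbour C1.

Three matters are open, and I take them one at a time. I fix my terms now: unless something else is named, an energy here is an electronic energy at B3LYP-D3(BJ)/def2-SVP in the gas phase, and a barrier is counted from the minimum at the reactant end of the path. Also, by bond order is meant the Wiberg bond order in the IAO basis.

Where does the transition state lie? The transition state comes at 1% of the stretch of the path in which the bonds change. How high does it stand? The calculation gives a 15.2 kcal/mol barrier in electronic energy above the minimum at the reactant end of the path at B3LYP-D3(BJ)/def2-SVP in the gas phase. Beside that stands a 13.4 kcal/mol barrier in electronic energy above the minimum at the reactant end of the path at ωB97M-V/def2-TZVP//B3LYP-D3(BJ)/def2-SVP in the gas phase. How far have H6-C1 and B6-H6 changed at the transition state? The two forming and breaking bonds have made 5% of their change in bond order at the transition state, on average: by that measure (under 40% early, over 60% late) it is early; where it lies on the way, in per cent of the stretch, is another measure. The path has a single stage.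

Now I walk the path and keep my eye on H6, between B6 and C1. 24% into the stretch of the path in which the bonds change, the electronic energy at B3LYP-D3(BJ)/def2-SVP in the gas phase stands at 12.8 kcal/mol above the minimum at the reactant end of the path; H6-C1 is 1.79 Å long (bond order 0.19), B6-H6 is 1.29 Å long (0.70). I stay with H6-C1 and B6-H6 at the next stop. 99% into that stretch the energy stands at -16.4 kcal/mol; H6-C1 is 1.12 Å long (bond order 0.88), B6-H6 is 2.02 Å long (0.04).

At 99% of that stretch the path is not yet at its end: the energy there lies 22.8 kcal/mol above the minimum at the product end of the path. The step has a reaction energy in electronic energy between the minima at the two ends of the path at B3LYP-D3(BJ)/def2-SVP in the gas phase that comes to -39.2 kcal/mol.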